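On seeing `C12N([C@H](c3ccccc3OC)S[C@@H]1[C@H](ON=2)c1ccc(F)cc1)c1[cH:5][cH:7][c:9](cc1)[N+]([O-])=O.F[C:6](F)F>>c1c([C@@H]2[C@H]3S[C@@H](c4c(OC)cccc4)N(C3=NO2)C2=[CH:5][C@H:7]([C:6](F)(F)F)[C:9](C=C2)[N+](=O)[O-])ccc(F)c1`, the forecaster thought of an electrophilic trifluoromethyl radical adding to a ring carbon. The drawing shows an addition of a small carbon radical to a ring carbon of a six-membered aromatic ring.

What can be read off the drawing? The six-membered ring bears the ring nitrogen on one carbon and the nitro group on the opposite carbon, C9. C7 is bonded to C9 and to C5. In the product as drawn, C7 carries the trifluoromethyl group and a hydrogen, and C9 is the radical centre that bears the nitro group. The new bond is C7-C6. Two things have to be known about it: how far apart C7 and C6 stand at the transition state, and how high that transition state lies.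

The forecaster reasoned that the addition would be strongly exothermic, because a strong carbon-carbon bond would form to a very reactive, pyramidal radical. It expected an early transition state, with the forming bond long and the ring only slightly puckered at C7. The forecaster reasoned that two effects would oppose each other at the barrier. The nitro group should withdraw electron density from the ring, and C7 should get weaker polar assistance than carbons ortho or para to nitrogen. The amino-type nitrogen should still raise the ring's highest occupied levels, and spin delocalization into the nitro group should help slightly at the saddle point. The forecaster assumed that the large, polarizable substrate would add attractive dispersion and electrostatic contact in the gas phase, which would lower the electronic barrier further.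

Before any length or energy is trusted, what kind of calculation stands behind it? Behind both geometries and energies stands OrbMol v2, which is a neural network potential. Gas-phase electronic energy is meant, measured from the separated molecules.

How far apart, then, are the two carbons at the transition state? The computed structure has C7-C6 measuring 2.20 Å in the transition structure, and the guess of 2.30 Å for C7-C6 came out 0.10 Å too long.

What of the two ring bonds at C7? The reactant has C7-C9 at 1.38 Å at the start of the path and C5-C7 at 1.38 Å at the reactant end of the path. The saddle point shows C7-C9 of length 1.41 Å at the transition state and C5-C7 at 1.41 Å at the saddle. The product has C7-C6 measuring 1.54 Å at the path's end, C7-C9 at 1.49 Å at the product end and C5-C7 at 1.50 Å at the end of the path.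

What is the energy balance of the step? The computation gives a reaction energy of -22.1 kcal/mol, between the separate, relaxed molecules of both sides.

That leaves the height of the transition state. Here the answer is a barrier of 3.3 kcal/mol, and the blind forecast of 3.5 kcal/mol for the barrier came out 0.2 kcal/mol too high. The path was traced from one initial conformer. The potential was fitted to ωB97M-V with def2-TZVPD. The energy of the separated reactants was raised by four tenths of a kcal/mol, to match DFT on related steps.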